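Student: How do I read this step between an azide and an alkyne, starting from the structures alone?

Tutor: Begin with the bonds, and keep the labelled drawing in front of you: in `N#CC[N:4]=[N+:9]=[N-:2].O=[N+]([O-])c1ccc([C:6]#[CH:5])cc1>>N#CC[n:4]1[n:9][n:2][c:6](-c2ccc([N+](=O)[O-])cc2)[cH:5]1` two bonds have to be made, N4-C5 and N2-C6, and none has to break. Let us find those atoms one by one. On the left, the azide `N#CC[N:4]=[N+:9]=[N-:2]` is a chain of three nitrogens. N4 is the chain end that carries the methylene group with the cyano group on it, N9 is the middle nitrogen with its formal positive charge, and N2 is the other chain end with its formal negative charge. The alkyne `[CH:5]#[C:6]c1ccc([N+](=O)[O-])cc1` has two carbons in its triple bond. C5 is the terminal one and carries the hydrogen, and C6 carries the benzene ring, which has the nitro group on the ring carbon opposite.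

The step drawn here, read from left to right, is a 1,3-dipolar cycloaddition of an azide to an alkyne.

Now walk round the new ring on the right, in `N#CC[n:4]1[cH:5][c:6](-c2ccc([N+](=O)[O-])cc2)[n:2][n:9]1`: N4, N9, N2, C6, C5 and back to N4, five atoms. So N4 is joined to C5 and N2 to C6, the methylene group stays on N4, and the benzene ring stays on C6. Three of the ring's bonds are there on both sides of the drawing. C5-C6 is drawn as a triple bond on the left and as a ring bond on the right, and N4-N9 and N9-N2 are each drawn as a double bond on the left and as a ring bond on the right.

Two conventions come in here, ahead of any number. Unless the sentence names something else, read every energy as electronic energy at B3LYP-D3(BJ)/def2-SVP in the gas phase and every barrier as measured from the complex of the two partners. By bond order is meant the Wiberg bond order in the IAO basis.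

Now watch the atom pairs N4 with C5 and N2 with C6. At 3% of the stretch of the path in which the bonds change, the electronic energy at B3LYP-D3(BJ)/def2-SVP in the gas phase is 14.7 kcal/mol above the complex of the two partners, with N4-C5 at 2.41 Å (bond order 0.09), N2-C6 at 2.58 Å (0.06).

How high is the barrier on this path? The calculation finds a barrier that comes to 20.3 kcal/mol in electronic energy above the complex of the two partners at B3LYP-D3(BJ)/def2-SVP in the gas phase, beside a barrier that comes to 24.0 kcal/mol in electronic energy above the complex of the two partners at ωB97M-V/def2-TZVP//B3LYP-D3(BJ)/def2-SVP in the gas phase.

Where does the transition state lie? The transition state comes at 29% of the stretch of the path in which the bonds change.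

And how far have the two forming bonds come at that point, counted in bond order? At the transition state the two forming bonds stand, on average, at 22% of their change in bond order; under 40% counts as early and over 60% as late, so it is early; the per cent of the stretch measures something else, the place on the way. The path has a single stage.

Stay with the same pairs, N4 with C5 and N2 with C6. At 75% of the stretch of the path in which the bonds change, the electronic energy at B3LYP-D3(BJ)/def2-SVP in the gas phase is 18.3 kcal/mol below the complex of the two partners, with N4-C5 at 1.62 Å (bond order 0.96), N2-C6 at 1.74 Å (0.89).

The point at 75% of that stretch is not the path's end: its energy stands 50.5 kcal/mol above the minimum at the product end of the path. The step has a reaction energy of -68.8 kcal/mol in electronic energy between the minima at the two ends of the path at B3LYP-D3(BJ)/def2-SVP in the gas phase.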